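`CO[c:2]1[cH:8][cH:4]o[cH:9]1.C[CH:6]=[O:1]>>CO[C:2]1=[CH:8][C@@H:4]2O[C@H:9]1[C@@H:6](C)[O:1]2`

`CO[c:2]1[cH:8][cH:4]o[cH:9]1.FC(F)(F)[CH:6]=[O:1]>>CO[C:2]1=[CH:8][C@H:4]2O[C@@H:9]1[C@H:6](C(F)(F)F)[O:1]2`

Taken from left to right as drawn, the one reaction is a hetero-Diels-Alder reaction of a diene with a heterodienophile and so is the other.

Both the methyl member and the trifluoromethyl member start from the same methoxyfuran on the left-hand side, with the methoxy group on C2 and the ring oxygen between C4 and C9. The partner in each is an aldehyde, with C6 double-bonded to O1. The right-hand side of each member is a single bridged bicycle: C4 and C9 are the bridgeheads, and the ring oxygen, the C2-C8 pair and the C6-O1 pair are the three bridges. Two new bonds stand on the right-hand side: C9-C6 forms and C4-O1 forms, and a new six-membered ring of C9, C2, C8, C4, O1 and C6 closes. C6-O1 drops to a single bond, as do C9-C2 and C8-C4 in the furan ring, while C2-C8 rises to a double bond. The one group that changes is the substituent on C6: a methyl group in the methyl member, a trifluoromethyl group in the trifluoromethyl member. On both sides it sits directly on C6, an atom whose bonds change: the aldehyde carbon on the left-hand side, and on the right-hand side a carbon bonded to C9 and to O1 in one of the bridges.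

The four numbers rest on the structures optimised at B3LYP-D3(BJ)/def2-SVP; what is compared throughout is the electronic reaction energy in the gas phase; a reaction energy is, for both members, the difference between the separate, relaxed molecules of the two sides, left-hand side subtracted from right-hand side; lower means more negative or less positive, and a lower member is named only where the two differ by more than 1.0 kcal/mol.

The methyl member's reaction energy at M06-2X/def2-TZVP amounts to -2.9 kcal/mol, the trifluoromethyl member's to -11.2 kcal/mol; the trifluoromethyl member's reaction energy is the lower of the two, by 8.3 kcal/mol.

Taken at ωB97M-V/def2-TZVP, the reaction energy is -4.1 kcal/mol in the methyl member's case and -12.2 kcal/mol in the trifluoromethyl member's; the trifluoromethyl member's reaction energy is the lower of the two, by 8.1 kcal/mol.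

The trifluoromethyl member's reaction energy less the methyl member's equals the energy of an exchange on paper, in which the trifluoromethyl member's reaction runs forwards and the methyl member's backwards.

The methyl member's reaction energy shifts by -1.2 kcal/mol between M06-2X/def2-TZVP and ωB97M-V/def2-TZVP; the trifluoromethyl member's shifts by -1.0 kcal/mol; that takes the difference from -8.3 kcal/mol to -8.1 kcal/mol: a change of 0.2 kcal/mol.

In this class, where 527 pairs of 530 reactions are counted, the median sizes are 0.7 kcal/mol for the shift of a reaction energy and 0.2 kcal/mol for the change of a difference; in eight pairs out of ten the change stays at 0.5 kcal/mol or less; a lower member is named at M06-2X/def2-TZVP in 373 pairs; at ωB97M-V/def2-TZVP that member stays lower in 354, gives way in none, and the call is too close in 19; that count includes this pair.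

For one more pair from the class, the difference at M06-2X/def2-TZVP is kept as the estimate at ωB97M-V/def2-TZVP, with 0.5 kcal/mol either way covering eight cases out of ten; the ranking is kept in 354 of 373 ranked pairs; single reaction energies are shifted at least twice as much, 0.7 kcal/mol against 0.2 kcal/mol in the median; what is measured is the change of level, not the error of either level.

In this pair the difference changes by 0.2 kcal/mol, within the rule's 0.5 kcal/mol; at M06-2X/def2-TZVP as at ωB97M-V/def2-TZVP, the lower reaction energy belongs to the trifluoromethyl member.

How often such an estimate holds was counted on some computed cases of the class; for further cases it may hold less often.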